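Which of the two new ring bonds has come further by the time the system crosses its saddle point?

Start from the drawing: `O=[C:6]=[C:7](F)F.Clc1cccc(C[C:8]#[CH:4])c1>>O=[C:6]1[C:7](F)(F)[CH:4]=[C:8]1Cc1cccc(Cl)c1`. As drawn, from left to right, this step is a [2+2] cycloaddition of a ketene with an alkyne to a cyclobutenone. Partner A is `O=[C:6]=[C:7](F)F`, which bears C6 and C7, and partner B is `[CH:4]#[C:8]Cc1cccc(Cl)c1`, which bears C4 and C8.

What has to change? Two bonds have to form, C7-C4 and C6-C8. The product holds a four-membered ring. C7-C6 drops to a single bond, and C8-C4, a triple bond as drawn, stands as a double bond in the product.

What sits on the reacting atoms? C6 carries the oxygen and C7 its two fluorine atoms. C8 carries a methylene group linked to a chlorinated benzene ring, and C4 carries a single hydrogen. The two ends of partner B differ, and so do the two ends of partner A. Does that difference show in the way the ring closes?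

How close have the atoms come at the transition state? The optimised structure, a saddle point with a single imaginary frequency of 329i cm-1, has lengths of 2.74 Å for C7-C4 and 1.92 Å for C6-C8 at the transition state. For scale, the path ends with a C7-C4 distance of 1.52 Å at the product end of the path and a C6-C8 distance of 1.50 Å.

Distance is one measure of progress, and bond order is another. Here, by bond order is meant the Wiberg bond order in the IAO basis, by charge the IAO charge. The saddle point carries C7-C4 with a bond order of 0.10 at the transition state and C6-C8 with a bond order of 0.36. Set against the whole change, C7-C4 stands at 10% of its change in bond order, and C6-C8 stands at 36% of its change in bond order. At the transition state, C7-C4 is less advanced than C6-C8. On average the two forming bonds stand at 23% of their change in bond order at the transition state, and the saddle point is early.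

Does an intermediate separate the two ring closures? The path runs in two stages through a single transition state, with no minimum between them. Along the path C6-C8 changes before C7-C4. And which bond carries the motion across the saddle point? C6-C8 makes up 98% of the stretching of the two forming bonds in the imaginary mode.

Which way do the electrons go? The gap from the HOMO of partner B to the LUMO of partner A at B3LYP-D3(BJ)/def2-SVP, 4.0 eV, is smaller than the gap from the HOMO of partner A to the LUMO of partner B at B3LYP-D3(BJ)/def2-SVP, 5.9 eV. At C6, the path runs from C6 with a charge of 0.34 e at the reactant end of the path to C6 with a charge of 0.26 e at the transition state. At C4, it runs from C4 with a charge of -0.23 e at the reactant end of the path to C4 with a charge of -0.14 e at the transition state.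

Now the energies. For these, the setting, unless another is named: enthalpy, B3LYP-D3(BJ)/def2-SVP, the gas phase, with a barrier measured from the separated molecules. What does it cost to bend each partner into shape? The electronic distortion energy of partner A at B3LYP-D3(BJ)/def2-SVP in the gas phase, 16.0 kcal/mol, is larger than that of partner B, 3.2 kcal/mol. Set against that cost stands an electronic interaction energy of -17.7 kcal/mol between the two distorted partners at the transition state at B3LYP-D3(BJ)/def2-SVP in the gas phase.

How high is the climb? It comes out as a barrier of 8.9 kcal/mol above the complex of the two partners, in enthalpy at B3LYP-D3(BJ)/def2-SVP in the gas phase. The same saddle point also carries a barrier of 1.6 kcal/mol above the separated molecules, in enthalpy at B3LYP-D3(BJ)/def2-SVP in the gas phase. One caution: in a basis of this size each partner borrows the other's basis functions once the two are close, which lowers the complex and the transition state by a few kcal/mol against the separated molecules (basis-set superposition).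

Where does the step end? It ends at `O=C1C(Cc2cccc(Cl)c2)=CC1(F)F`, with a reaction energy of -71.9 kcal/mol between the separate, relaxed molecules of the two sides, in enthalpy at B3LYP-D3(BJ)/def2-SVP in the gas phase.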